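Question: for the rearrangement `N#Cc1cccc(/[CH:9]=[CH:3]\[CH2:8][O:5][CH:2]=[CH2:7])c1>>N#Cc1cccc([C@@H:9]([CH2:7][CH:2]=[O:5])[CH:3]=[CH2:8])c1`, how high is the barrier at each of the levels applied to the optimised geometries, and how does each of the other levels shift it against the geometry's own?

Answer. Start with the groups around the reacting atoms of `N#Cc1cccc(/[CH:9]=[CH:3]\[CH2:8][O:5][CH:2]=[CH2:7])c1`. C9 carries the benzene ring, which bears a cyano group at the meta position. C9 is doubly bonded to C3, and C3 is joined to the methylene carbon C8. C8 is bonded to the ether oxygen O5, and O5 carries a vinyl group made of C2 and the terminal methylene C7. The chain C7, C2, O5, C8, C3, C9 thus has a double bond at either end and the oxygen in between.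

In the product `N#Cc1cccc([C@@H:9]([CH2:7][CH:2]=[O:5])[CH:3]=[CH2:8])c1`, C9 is bonded to C7, so C7-C9 forms. O5 and C8 are no longer joined, so O5-C8 breaks. C2-O5 rises to a double bond and gives the aldehyde group. C8-C3 rises to a double bond and gives the new vinyl group. C7-C2 drops to a single bond, and C3-C9 drops to a single bond. C9 becomes a stereocentre that holds the aryl ring, the vinyl group and the methylene carbon next to the aldehyde.

At the saddle point the reacting atoms form a ring of six atoms, in a chair shape. The saddle point and the minima on both sides were optimised at B3LYP-D3(BJ)/def2-SVP in the gas phase; every other level is a single point on those geometries.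

What does the step cost at the geometry's own level? What does the same saddle point cost with the other basis set, and what with the other functional? The convention comes first: barriers are counted from the reactant at its lowest located minimum; unless something else is named they are given in electronic energy, in the gas phase, at B3LYP-D3(BJ)/def2-SVP.

As computed, on the geometries optimised at B3LYP-D3(BJ)/def2-SVP, the saddle point's and those of the minima on both sides, the barrier in electronic energy above the reactant at its lowest located minimum in the gas phase comes to 30.9 kcal/mol at B3LYP-D3(BJ)/def2-SVP, 29.1 kcal/mol at B3LYP-D3(BJ)/def2-TZVP and 33.9 kcal/mol at PBE0-D3(BJ)/def2-SVP.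

The reaction energies form a separate matter. The geometry's own level yields a -13.9 kcal/mol reaction energy in electronic energy between the separate, relaxed molecules of the two sides at B3LYP-D3(BJ)/def2-SVP in the gas phase. With the other basis set the calculation finds a -13.4 kcal/mol reaction energy in electronic energy between the separate, relaxed molecules of the two sides at B3LYP-D3(BJ)/def2-TZVP//B3LYP-D3(BJ)/def2-SVP in the gas phase. The third level has a -15.3 kcal/mol reaction energy in electronic energy between the separate, relaxed molecules of the two sides at PBE0-D3(BJ)/def2-SVP//B3LYP-D3(BJ)/def2-SVP in the gas phase.

Now the shifts of the barrier, in the same order of levels. In electronic energy in the gas phase, the change from B3LYP-D3(BJ)/def2-SVP to B3LYP-D3(BJ)/def2-TZVP//B3LYP-D3(BJ)/def2-SVP lowers the barrier, counted from the reactant at its lowest located minimum, by 1.8 kcal/mol. In electronic energy in the gas phase, the change from B3LYP-D3(BJ)/def2-SVP to PBE0-D3(BJ)/def2-SVP//B3LYP-D3(BJ)/def2-SVP raises the barrier, counted from the reactant at its lowest located minimum, by 3.1 kcal/mol.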